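`CC(C)C[C:1]#[N+:3][S-:6].CS[CH:5]=[CH2:2]>>CS[C@@H:5]1[S:6][N:3]=[C:1](CC(C)C)[CH2:2]1`

`Fc1ccccc1[C:1]#[N+:3][S-:6].CS[CH:5]=[CH2:2]>>CS[C@H:5]1[S:6][N:3]=[C:1](c2ccccc2F)[CH2:2]1`

The two reactions shown share their class: either one, taken from left to right as drawn, is a 1,3-dipolar cycloaddition of a nitrile sulfide to an alkene.

One group is changed between the two reactions: the isobutyl member has an isobutyl group on C1, the 2-fluorophenyl member a 2-fluorophenyl group on C1. On the left-hand side of each stand two separate molecules. One is the nitrile sulfide, a chain of C1, N3 and S6 with a triple bond C1-N3, a positive formal charge on N3 and a negative one on S6. The other is methyl vinyl sulfide, with its double bond C2-C5 and the sulfur of its methylthio group on C5. On the right-hand side of each stands one molecule. It contains a five-membered ring of three carbons, one nitrogen and one sulfur. Two new bonds are there that the left-hand side does not have: C1-C2 and S6-C5. C2-C5 drops to a single bond, C1-N3 stands as a double bond on the right, and the formal charges are gone. In the isobutyl member a methylene carbon of the group is bonded to C1. In the 2-fluorophenyl member a ring carbon is bonded to C1, and the fluorine sits on the ring carbon next to it. On both sides of both reactions the group stands on C1, an atom whose bonds change, with the fluorine further off.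

Only the level changes; the reaction energies stay electronic and in the gas phase; the four numbers rest on the structures optimised at B3LYP-D3(BJ)/def2-SVP; for both members the reaction energy is taken between the separate, relaxed molecules of the two sides, right-hand side less left-hand side; which member has the lower, that is the more negative, reaction energy is said only for differences above 1.0 kcal/mol. At B3LYP-D3(BJ)/def2-SVP the reaction energy of the isobutyl member is -45.2 kcal/mol and that of the 2-fluorophenyl member -45.1 kcal/mol, 0.1 kcal/mol from each other: no lower member is named. The isobutyl member's reaction energy at ωB97M-V/def2-TZVP amounts to -51.0 kcal/mol, the 2-fluorophenyl member's to -52.2 kcal/mol: the 2-fluorophenyl member is lower in reaction energy by 1.2 kcal/mol. The difference, the 2-fluorophenyl member's reaction energy less the isobutyl member's, is what a formal exchange would cost or give: the 2-fluorophenyl member's reaction forwards together with the isobutyl member's backwards. The step from B3LYP-D3(BJ)/def2-SVP to ωB97M-V/def2-TZVP changes the reaction energy of the isobutyl member by -5.8 kcal/mol and that of the 2-fluorophenyl member by -7.1 kcal/mol; the difference was +0.1 kcal/mol and becomes -1.2 kcal/mol: a change of 1.3 kcal/mol. In this class, where 1,131 pairs of 621 reactions are counted, one reaction energy shifts by 7.4 kcal/mol and a pair's difference by 0.5 kcal/mol (median sizes); in eight pairs out of ten the difference changes by 1.1 kcal/mol at most; a lower member is named at B3LYP-D3(BJ)/def2-SVP in 879 pairs; at ωB97M-V/def2-TZVP that member stays lower in 798, gives way in none, and the call is too close in 81; this pair is one of the pairs counted for the class. For a pair of the class that was not counted, no correction is applied: the difference at B3LYP-D3(BJ)/def2-SVP is taken over at ωB97M-V/def2-TZVP, and eight times out of ten that misses by 1.1 kcal/mol or less; of the 879 ranked pairs the ranking survives in 798; a difference changes by 0.5 kcal/mol in the median, a reaction energy on its own shifts by 7.4 kcal/mol: at least twice as much; agreement between the two settings is counted; the accuracy of either level is a separate matter. This pair's own difference changes by 1.3 kcal/mol between the two settings, outside the rule's 1.1 kcal/mol; and a ranking is possible at ωB97M-V/def2-TZVP (the 2-fluorophenyl member lower) but not at B3LYP-D3(BJ)/def2-SVP.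

How often such an estimate holds was counted on some computed cases of the class; for further cases it may hold less often.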